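What can be read off the drawing before any number is asked for? The reactant `N[C:6](=[CH2:7])[C:9](N)=[CH2:3]` is an open chain of four carbon atoms. The two inner carbons, C6 and C9, each carry an amino group. The two outer carbons, C7 and C3, are methylene ends with nothing but hydrogen on them. In the product `N[C:6]1=[C:9](N)[CH2:3][CH2:7]1` the same four carbons make a four-membered ring, and both amino groups still sit on C6 and C9.

Which bonds have to change for that? C3-C7 forms and joins the two methylene ends. C9-C3 drops to a single bond. C6-C7 drops to a single bond. C9-C6 rises to a double bond. At the transition state the reacting atoms form a ring of four atoms.

What would one say from the structures alone? The forecaster reasoned that an open conjugated chain is traded for a small ring, so that the product should lie above the reactant. It reasoned that the amino groups would keep their conjugation with the surviving double bond, and that they would ease the closure only slightly. The barrier was therefore expected to remain large. The forecaster argued that a climb of this kind should put the transition state near the product in shape. The forecaster pictured bond formation and the twisting of the methylene ends as one motion, so the path should have no intermediate halt.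

Before any of this can be tested, two conventions have to be known. On the energies: what follows is electronic energy at B3LYP-D3(BJ)/def2-SVP in the gas phase wherever nothing else is named, with each barrier counted from the minimum at the reactant end of the path. On the bookkeeping of bonds: the bond orders are of Wiberg's kind, in the IAO basis and the charges are IAO charges.

Where do the two methylene ends stand near the reactant end of the path, and what is the energy there? In the calculation, 4% into the stretch of the path in which the bonds change, the electronic energy at B3LYP-D3(BJ)/def2-SVP in the gas phase stands at 16.9 kcal/mol above the minimum at the reactant end of the path; C3-C7 is 2.55 Å long (bond order 0.13).

The next thing to know is the place of the saddle point along this stretch: the transition state lies at 59% of the stretch of the path in which the bonds change. On that position, the blind forecast that the transition state would be late holds: judged by how far the bond changes have come, the transition state is late.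

How high is the top? The path's own summit is a barrier in electronic energy above the minimum at the reactant end of the path at B3LYP-D3(BJ)/def2-SVP in the gas phase that comes to 43.6 kcal/mol. A second level on the same geometry returns a barrier in electronic energy above the minimum at the reactant end of the path at ωB97M-V/def2-TZVP//B3LYP-D3(BJ)/def2-SVP in the gas phase that comes to 44.3 kcal/mol. As for the height, the blind forecast of 40.0 kcal/mol for the barrier in electronic energy above the minimum at the reactant end of the path at B3LYP-D3(BJ)/def2-SVP in the gas phase lies 3.6 kcal/mol under the calculated value.

What remains is the contact of C3 and C7 near the product end. There, 97% into the stretch of the path in which the bonds change, the electronic energy at B3LYP-D3(BJ)/def2-SVP in the gas phase stands at 27.1 kcal/mol above the minimum at the reactant end of the path; C3-C7 is 1.80 Å long (bond order 0.93).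

Does anything interrupt the way between these two ends? The blind forecast that the path would run in one stage holds: the path has a single stage.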